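`C[CH3:6].[H]/N=[CH:9]\[CH:8]=O`

What happens when ethane meets this small imine aldehyde, and how high is the barrier? The ring of atoms in which the bonds change has four members at the saddle point, C6, H6, C9 and C8, and it belongs to this reaction: `C[CH3:6].[H]/N=[CH:9]\[CH:8]=O>>C[CH2:6][CH:8]=O.N=[CH2:9]`. The bonds that change in this step: a carbon-carbon bond forms, a carbon-hydrogen bond forms, a carbon-carbon bond breaks and a carbon-hydrogen bond breaks; the members of its class, steps that start from two molecules, drawn from a public data set and recomputed here, share this pattern. Membership goes by the changing bonds and by which of them share an atom, not by what else the molecules bear; the largest member has 10 non-hydrogen atoms.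

Let us go through the drawing patiently. One molecule is ethane, and C6 is one of its two carbons: it bears a methyl group, two hydrogens and H6. The partner is a chain of two carbons. C8 is an aldehyde carbon, double-bonded to oxygen and bearing one hydrogen. C9 is an imine carbon, double-bonded to a nitrogen that carries a hydrogen, and it also bears one hydrogen of its own. The single bond C8-C9 joins these two carbons, and it breaks. On the ethane side, C6-H6 breaks. H6-C9 forms at the imine carbon, and C6-C8 forms between the ethane carbon and the aldehyde carbon. The new C6-C8 bond gives propanal, `C[CH2:6][CH:8]=O`, in which C8 now bears an ethyl group, its oxygen and its hydrogen. C9 now bears the former H6 as a second hydrogen, in methanimine, `C=N`.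

The two barriers told here count from the separated molecules; in this class two molecules meet at the saddle point; all at B3LYP-D3(BJ)/def2-SVP in the gas phase, the geometries and harmonic frequencies too. No vibration is ever at rest; what all of them keep at absolute zero is the zero-point energy, and its change enters the barrier. This step's barrier: 75.8 kcal/mol in electronic energy, 74.3 kcal/mol with zero-point energy; the correction is -1.5 kcal/mol. Counted over 85 of the class's steps, the correction has a median of -1.5 kcal/mol; the middle four fifths reach from -2.5 kcal/mol to -0.6 kcal/mol; the step told here lies inside that range. A margin of 1.0 kcal/mol around the electronic barrier less 1.5 kcal/mol took in at least four in five of these steps: keep it for a further step. Here: 74.3 kcal/mol with the median correction, 74.3 kcal/mol by the calculation: 0.0 kcal/mol apart, inside the margin.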